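Let us start with what the forecaster could see, and what not. On the board it had the two drawn structures, the list of bonds that change, the level and the medium. It had no geometry and no energy from the calculation.

We write the reactant as `[H]/N=C\[C:6](O)([C:5]#C)[C-:7]=[NH2+:3]` and the product as `[H]/N=C\[C:6](O)=[C:7](\[C:5]#C)[NH2:3]`. C6 carries the hydroxyl group, the imine arm and the ethynyl group, which is attached through C5. Next to C6 sits C7, drawn with a negative formal charge and a double bond to the positively charged N3. In the product the ethynyl group stands on C7. C7-C5 forms, C6-C5 breaks, and in the drawing N3 ends up as a neutral amino group while C6 and C7 share a double bond. C5, C6 and C7 are the reacting atoms, and they make a ring of three atoms at the transition state.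

Now the reasoning from the structures alone. The forecaster pictured a shift in which C7 would reach across to C5 while the bond from C5 to its old partner loosened. It reasoned that an ethynyl group should migrate readily, because its linear carbon could take up partial negative charge in the bridging position. The hydroxyl group was expected to help the breaking side, and the nitrogen end was expected to steady the electron pair that C7 gives up. The forecaster concluded that the barrier should come out below that of a plain alkyl shift. It also judged that the neutral product should lie well below the charge-separated reactant. The forecaster inferred that the transition state should therefore look like the reactant, with the old bond only partly stretched and the new one still long. In the forecaster's view C5 would bridge unsymmetrically, closer to its origin.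

We turn to the calculation, geometry before energy. The old bond starts as C6-C5 at 1.48 Å at the reactant end of the path. At the saddle point the optimised structure has C7-C5 at 1.60 Å at the transition state. For this forming bond, the forecast of 2.10 Å for C7-C5 came out 0.50 Å too long. Its partner in the small ring is C6-C5 at 1.63 Å. The forecast of 1.80 Å for C6-C5 came out 0.17 Å too long.

Next we ask how high the saddle point lies. A word on conventions comes with that: what follows is electronic energy at ωB97M-V/def2-TZVP on geometries from B3LYP-D3(BJ)/def2-SVP in the gas phase wherever nothing else is named, with each barrier counted from the minimum at the reactant end of the path. The migration of the ethynyl group has a barrier in electronic energy above the minimum at the reactant end of the path at ωB97M-V/def2-TZVP//B3LYP-D3(BJ)/def2-SVP in the gas phase that comes to 34.1 kcal/mol. On the height of the climb, the blind forecast of 14.0 kcal/mol for the barrier in electronic energy above the minimum at the reactant end of the path at ωB97M-V/def2-TZVP//B3LYP-D3(BJ)/def2-SVP in the gas phase came out 20.1 kcal/mol too low.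

The remaining question is where along the change the saddle point sits. We need bond orders for that, and the bond orders are of Wiberg's kind, in the IAO basis and the charges are IAO charges, at B3LYP-D3(BJ)/def2-SVP. For the new bond, C7-C5 has covered 65% of the way to its product bond order at the transition state, and for the old one, C6-C5 has covered 35% of the way to its product bond order. On average the two forming and breaking bonds stand at 50% of their change in bond order. As to the position of the saddle point, the blind forecast that the transition state would be early does not hold: this is a central transition state.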